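The ring of atoms in which the bonds change holds five members at the saddle point, and they can be read from the reaction as drawn: `Fc1ccc(/[CH:9]=[S+:3]/[O-:2])cc1.C[C:5]#[C:7]Br>>C[C:5]1=[C:7](Br)[C@H:9](c2ccc(F)cc2)[S:3][O:2]1`. The step drawn here, read from left to right, is a 1,3-dipolar cycloaddition of a sulfine (a thiocarbonyl oxide) to an alkyne.

Atoms C9, S3 and O2 belong to the sulfine `[O-:2]/[S+:3]=[CH:9]/c1ccc(F)cc1`, where they make a chain of three atoms: C9 is doubly bonded to S3, and S3 is singly bonded to O2. As drawn, S3 carries a formal positive charge and O2 a formal negative charge, and the molecule as a whole is neutral. Atoms C7 and C5 belong to the alkyne `C[C:5]#[C:7]Br`, where a triple bond joins them. The two ends of the sulfine's chain, C9 and O2, are the atoms that become attached to the alkyne: C9 to C7, and O2 to C5.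

Two bonds form in this step. C9-C7 is a new carbon-carbon bond, and O2-C5 is a new carbon-oxygen bond. In the same step, C9-S3 drops to a single bond, and C7-C5 drops to a double bond. O2 remains attached to S3 in the drawn product, where neither atom carries a formal charge. The product `C[C:5]1=[C:7](Br)[C@H:9](c2ccc(F)cc2)[S:3][O:2]1` is a closed ring that runs from C5 through C7, C9, S3 and O2 and back to C5, with its one double bond between C5 and C7.

The reacting atoms carry different groups. C9 bears a hydrogen and a fluorophenyl group, with the fluorine para to the ring carbon attached to C9. C7 bears bromine, and C5 bears a methyl group, so the bromine end of the alkyne is the end bonded to C9, and the methyl end is the end bonded to O2. S3 and O2 bear no substituent. In the product, C9 is a stereocentre drawn in one configuration, with its hydrogen, its fluorophenyl group, S3 and C7 as its four neighbours.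

How far a bond has come means the share that it has made of its change in Wiberg bond order between the path's two ends; energies are electronic, at B3LYP-D3(BJ)/def2-SVP, in the gas phase, counted from the complex of the two partners. 17.1 kcal/mol up to the saddle point, -58.1 kcal/mol from end to end of the path. The saddle point has C9-C7 at 2.27 Å (bond order 0.30) and O2-C5 at 2.19 Å (bond order 0.26). 27%: so far, on the mean, the two forming bonds have come at the saddle point; over 405 steps of the class, computed alike, the median is 30%, and the middle eight tenths run from 28% to 31%: this step lies at the lower edge of that span, within a point of its end. Up to a reaction energy of -57.5 kcal/mol, their median, these steps make up the more downhill half, with saddle points at a median of 29%; the other half at 30%: within a point of each other: in this class the two halves do not part; this step is of the more downhill half. Its class beside two others computed alike, in the order of their median reaction energies; each gives that median and the median of how far the bonds have come at the saddle points: this step's class, 405 steps: -57.5 kcal/mol, 30%; a [2+2] cycloaddition of two ketenes to a 4-alkylidene beta-lactone (the diketene type), 251 steps: -30.8 kcal/mol, 33%; a loss of dihydrogen from a five-membered ring (a 1,4-elimination across the ring), 128 steps: +10.1 kcal/mol, 47%. Within 2 points of the median of this step's class: there lie eight of ten or more of its steps, and so much a next step of the class has to allow for. A basis as small as def2-SVP describes oxidised sulfur poorly. With the geometries unchanged, a better level, ωB97M-V/def2-TZVP, gives this step a barrier of 23.4 kcal/mol and a reaction energy of -52.5 kcal/mol. At ωB97M-V/def2-TZVP the median reaction energy for this step's class would be about -50 kcal/mol in place of -57.5 kcal/mol.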